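`[CH3:3][OH:1].CC(C)(c1ccccc1F)[CH:8]=[O:5]>>[CH2:3]=[O:1].CC(C)(c1ccccc1F)[CH2:8][OH:5]`

`[CH3:3][OH:1].CC(C)(c1ccccn1)[CH:8]=[O:5]>>[CH2:3]=[O:1].CC(C)(c1ccccn1)[CH2:8][OH:5]`

Each of the two reactions drawn here, read from left to right, is an uncatalysed transfer of two hydrogens from an alcohol to a carbonyl group.

The single change between the two structures lies in the six-membered ring of the aldehyde: the 2-fluorophenyl member has an all-carbon ring with a fluorine atom on the carbon adjacent to the ring carbon of attachment, and the 2-pyridyl member has a ring nitrogen in that position and no fluorine. In both members this ring stands on a quaternary carbon that also bears two methyl groups and is bonded to the aldehyde carbon C8. The changed group sits further off: it is on neither C8 nor O5, and the quaternary carbon lies between the ring and C8. The alcohol in each reaction is methanol, with carbon C3 and oxygen O1, H1 on O1 and H3 on C3. Two bonds form, H3-C8 and H1-O5, and two break, H3-C3 and O1-H1. C3-O1 rises to a double bond and C8-O5 drops to a single bond. The products are formaldehyde, whose carbonyl group is C3 and O1, and a primary alcohol in which C8 carries the former H3 and O5 carries the former H1.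

The level and the medium stay the same throughout: B3LYP-D3(BJ)/def2-SVP, in the gas phase; either member's barrier starts from the separated molecules; both kinds of energy rest on the geometries computed at B3LYP-D3(BJ)/def2-SVP, and the harmonic frequencies are computed there too; two barriers that lie 1.0 kcal/mol or less apart count as too close to call; a free energy here means 298.15 K and an ideal gas at 1 atm for every molecule; from two separated molecules a barrier in free energy also counts the free motion that is lost when the two move as one at the saddle point, which the electronic energy leaves out.

The 2-fluorophenyl member comes to a barrier of 22.0 kcal/mol in electronic energy, the 2-pyridyl member to one of 19.7 kcal/mol; the gap is 2.3 kcal/mol, and the lower barrier is the 2-pyridyl member's.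

In free energy the calculation gives 31.3 kcal/mol for the 2-fluorophenyl member and 29.8 kcal/mol for the 2-pyridyl member: the two lie 1.5 kcal/mol apart, and the 2-pyridyl member has the lower barrier.

Going from electronic energy to free energy, the barrier of the 2-fluorophenyl member moves by +9.3 kcal/mol, that of the 2-pyridyl member by +10.1 kcal/mol; the gap between the two, counted as the 2-pyridyl member's barrier less the 2-fluorophenyl member's, changes from -2.3 kcal/mol to -1.5 kcal/mol, by 0.8 kcal/mol.

Across 250 counted pairs of 226 reactions in this class, a gap moves by 0.5 kcal/mol in the median where a barrier moves by 9.8 kcal/mol (sizes alone), and by 0.9 kcal/mol or less in eight pairs of ten; 136 of the pairs have a gap that is called in electronic energy: in free energy the order is kept in 110 of these, turned round in none and too close to call in 26; this pair is one of those counted.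

Where a further pair of the class comes in, the gap in free energy is estimated as the gap in electronic energy, plus or minus 0.9 kcal/mol in eight cases of ten; a single barrier is another matter: its median move, 9.8 kcal/mol, is at least twice the gap's, 0.5 kcal/mol; none of these numbers says how accurate the harmonic treatment is.

For this pair the gap's move is 0.8 kcal/mol: within the 0.9 kcal/mol that covers eight cases of ten; and the order stands: the lower barrier is the 2-pyridyl member's in electronic energy and in free energy.

How often such an estimate holds was counted on some computed cases of the class; for further cases it may hold less often.

Outside that comparison, on the same geometries, the more reliable ωB97M-V/def2-TZVP gives electronic barriers of 30.9 kcal/mol for the 2-fluorophenyl member and 28.7 kcal/mol for the 2-pyridyl member.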